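`O=[C:8]1[CH2:5][C@@:6](c2cccnc2)(C(F)(F)F)[O:2]1>>O=[C:8]=[CH2:5].FC(F)(F)[C:6](c1cccnc1)=[O:2]`

`O=C(C(F)(F)F)[C@:6]1(C(F)(F)F)[CH2:5][C:8](=O)[O:2]1>>O=[C:8]=[CH2:5].O=C(C(F)(F)F)[C:6](C(F)(F)F)=[O:2]`

Taken from left to right as drawn, each of the two reactions is a [2+2] cycloreversion of a beta-lactone to a ketene and a carbonyl compound.

The single change between the two structures is the group on C6: a 3-pyridyl group in the 3-pyridyl member, a trifluoroacetyl group in the trifluoroacetyl member. The left-hand side of each member is one molecule built on a four-membered ring. That ring consists of O2, C8, C5 and C6. C8 bears a carbonyl oxygen outside the ring, C5 is a methylene carbon, and C6 bears a trifluoromethyl group beside the changed group. The right-hand side of each member holds two separate molecules. One is ketene, the same molecule for the two members, with C5 as its methylene end and C8 as the carbon that keeps the carbonyl oxygen. The other is a carbonyl compound with C6 as its carbonyl carbon and O2 as its oxygen. In the trifluoroacetyl member, this compound has two directly bonded carbonyl carbons. In both reactions, C5-C6 breaks and O2-C8 breaks, which opens the ring. C5-C8 rises to a double bond, and C6-O2 rises to a double bond. The changed group is bonded directly to C6 on each side: on the left-hand side to a ring atom whose bond C5-C6 breaks, on the right-hand side to the carbon of the new double bond C6-O2. The ketene carries no part of it.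

Only the medium changes; the reaction energies stay electronic and at B3LYP-D3(BJ)/def2-SVP; which member has the lower, that is the more negative, reaction energy is said only for differences above 1.0 kcal/mol; for both members the reaction energy is taken between the separate, relaxed molecules of the two sides, right-hand side less left-hand side; reactants and products keep their gas-phase structures, and the solvent model is applied to these in a single-point calculation. In the gas phase the 3-pyridyl member shows a reaction energy of 31.2 kcal/mol, the trifluoroacetyl member one of 37.5 kcal/mol: a difference of 6.3 kcal/mol, and the 3-pyridyl member lies lower. For the reaction energy in a conductor-like polarizable continuum model of acetonitrile the calculation returns 32.0 kcal/mol for the 3-pyridyl member and 38.3 kcal/mol for the trifluoroacetyl member; the two differ by 6.3 kcal/mol, with the 3-pyridyl member the lower. The difference, the trifluoroacetyl member's reaction energy less the 3-pyridyl member's, is what a formal exchange would cost or give: the trifluoroacetyl member's reaction forwards together with the 3-pyridyl member's backwards. The step from the gas phase to the conductor-like model of acetonitrile changes the reaction energy of the 3-pyridyl member by +0.8 kcal/mol and that of the trifluoroacetyl member by +0.8 kcal/mol: the difference stays at +6.3 kcal/mol, the same to the tenth. Within the class (170 counted pairs from 138 reactions), a pair's difference changes by a median of 0.5 kcal/mol, against 0.4 kcal/mol for a reaction energy alone, both as sizes; in eight pairs out of ten the change is 1.0 kcal/mol or less; a lower member can be named in the gas phase in 136 pairs: in the conductor-like model of acetonitrile the same member is lower in 129, the other in none, and the call is too close in 7; the pairs counted for the class include this pair. For a pair of the class that was not counted, take the difference in the conductor-like model of acetonitrile to be its value in the gas phase: within 1.0 kcal/mol of that value eight times out of ten; the lower member stays the lower in 129 of 136 pairs that can be ranked; in this class one reaction energy alone shifts no more than a difference changes: 0.4 kcal/mol against 0.5 kcal/mol in the median; agreement between the two settings is counted; the accuracy of the continuum model is a separate matter. In this pair the difference is the same to the tenth at both settings, within the rule's 1.0 kcal/mol; in the gas phase as in the conductor-like model of acetonitrile, the lower reaction energy belongs to the 3-pyridyl member.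

How often such an estimate holds was counted on some computed cases of the class; for further cases it may hold less often.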